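`COC(OC)c1cccc(-[c:9]2[n:6][s:7][c:8](=O)[o:5]2)c1`

Start with what sits on the reacting atoms. C9 carries a benzene ring directly, through a carbon-carbon bond. C8 carries an exocyclic carbonyl oxygen and bears no hydrogen. N6 and S7 carry nothing beyond their ring neighbours, and O5 links C8 to C9. On the benzene ring, meta to the heterocycle, stands a dimethoxymethyl group: one carbon with a hydrogen and two methoxy groups.

The whole reaction as drawn: `COC(OC)c1cccc(-[c:9]2[n:6][s:7][c:8](=O)[o:5]2)c1>>COC(OC)c1cccc([C:9]#[N+:6][S-:7])c1.O=[C:8]=[O:5]`. The step drawn here, read from left to right, is a loss of carbon dioxide from a 1,3,4-oxathiazol-2-one to a nitrile sulfide.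

The heterocycle is a five-membered ring of two carbons, one nitrogen, one sulfur and one oxygen. Going round it: C9, N6, S7, C8, O5, and back to C9. One molecule goes in and two come out. Two ring bonds break, C9-O5 and S7-C8, and they are not neighbours in the ring. Cutting both splits the ring into two pieces: C9, N6 and S7 in one, C8 and O5 in the other. No bond forms between atoms that were apart.

In the nitrile sulfide, C9-N6 is drawn as a triple bond, C9 still bears the benzene ring, N6 has a formal positive charge, and S7 stands at the end of the chain with a formal negative charge. C8-O5 rises to a double bond, and C8 now bears two double bonds, one to O5 and one to the former carbonyl oxygen, in free carbon dioxide. The nitrogen-sulfur bond, the benzene ring and the dimethoxymethyl group carry through as drawn.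

The geometries come from B3LYP-D3(BJ)/def2-SVP; the barriers, electronic energies in the gas phase, count from the reactant at its lowest located minimum. At B3LYP/def2-SVP this step's barrier is 33.5 kcal/mol, at B3LYP-D3(BJ)/def2-SVP 33.4 kcal/mol: a move by -0.1 kcal/mol. Eight of ten of the 97 steps of its class computed alike show a move between -0.4 kcal/mol and -0.1 kcal/mol, with a median of -0.2 kcal/mol: this step lies at the upper edge of that span. A small median move, -0.2 kcal/mol: on a next step of this class computed alike allow for 0.2 kcal/mol around the barrier at B3LYP/def2-SVP with the median added: so near the sum came to the barrier at B3LYP-D3(BJ)/def2-SVP in eight of ten or more of these steps. For this step the sum is 33.3 kcal/mol and the barrier at B3LYP-D3(BJ)/def2-SVP 33.4 kcal/mol: 0.1 kcal/mol apart, within the allowance. B3LYP-D3(BJ)/def2-SVP puts this step's barrier too low: on the same geometries ωB97M-V/def2-TZVP gives 41.0 kcal/mol.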